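How high is the barrier of this step, when one saddle point seems to carry several different numbers?

Let us begin with what is drawn: `C[N-:2][N+:8]#[C:9]C(F)(F)F.COC(OC)[C:6]#[CH:4]>>COC(OC)[c:6]1[c:9](C(F)(F)F)[n:8][n:2](C)[cH:4]1`. C9 carries the trifluoromethyl group and is joined to N8. N2 carries a methyl group. C6 carries the acetal carbon with its two methoxy groups, and C4 is the alkyne end with its hydrogen. C9-C6 and N2-C4 are the two bonds that form, and a five-membered ring closes.

The step drawn here, read from left to right, is a 1,3-dipolar cycloaddition of a nitrile imine to an alkyne.

Before any calculation, what might one think? The forecaster reasoned that the trifluoromethyl group would pull electron density out of the dipole. It expected the alkyne to supply the electrons. The forecaster thought this pairing would keep the barrier low. The forecaster judged that the acetal group would add some contact beside the forming carbon-carbon bond. It thought the orbital coefficients would favour this orientation less. It expected a barrier above the best case for such dipoles.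

The forecaster also expected a downhill step. It reasoned that the charge separation of the high-energy dipole would vanish and that the new ring would add stabilisation. It assumed that the two substituents would act as spectators.

Now we can take the numbers one kind of energy at a time. To fix our terms, here the level is ωB97M-V/def2-TZVP//B3LYP-D3(BJ)/def2-SVP in the gas phase, energies are told in electronic energy and a barrier is measured from the separated molecules, save where something else is named. We start from the bare saddle point, where the calculation finds a barrier that comes to 5.1 kcal/mol in electronic energy above the separated molecules at ωB97M-V/def2-TZVP//B3LYP-D3(BJ)/def2-SVP in the gas phase. The blind forecast of 11.0 kcal/mol for the barrier in electronic energy above the separated molecules at ωB97M-V/def2-TZVP//B3LYP-D3(BJ)/def2-SVP in the gas phase proved 5.9 kcal/mol too high.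

Zero-point energy is the vibrational energy that a molecule keeps even in its lowest state. Adding it brings us to a barrier that comes to 5.9 kcal/mol in electronic energy with zero-point energy above the separated molecules at ωB97M-V/def2-TZVP//B3LYP-D3(BJ)/def2-SVP in the gas phase. Going from electronic energy to electronic energy with zero-point energy at B3LYP-D3(BJ)/def2-SVP in the gas phase moves the barrier, counted from the separated molecules, by 0.8 kcal/mol: the two values count as about the same.

Enthalpy is the next kind, with a barrier that comes to 5.5 kcal/mol in enthalpy above the separated molecules at ωB97M-V/def2-TZVP//B3LYP-D3(BJ)/def2-SVP in the gas phase. Going from electronic energy to enthalpy at B3LYP-D3(BJ)/def2-SVP in the gas phase moves the barrier, counted from the separated molecules, by 0.4 kcal/mol: the two values count as about the same.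

Free energy comes after that, and here the saddle point stands at a barrier that comes to 20.5 kcal/mol in free energy (harmonic, 1 atm) above the separated molecules at ωB97M-V/def2-TZVP//B3LYP-D3(BJ)/def2-SVP in the gas phase. Going from electronic energy to free energy (harmonic, 1 atm) at B3LYP-D3(BJ)/def2-SVP in the gas phase raises the barrier, counted from the separated molecules, by 15.4 kcal/mol.

The treatment of low modes is the next choice, which leads to a barrier that comes to 20.5 kcal/mol in free energy (low modes after Grimme, 1 atm) above the separated molecules at ωB97M-V/def2-TZVP//B3LYP-D3(BJ)/def2-SVP in the gas phase.

The standard state is the final choice, which leads to a barrier that comes to 18.6 kcal/mol in free energy (harmonic, 1 M) above the separated molecules at ωB97M-V/def2-TZVP//B3LYP-D3(BJ)/def2-SVP in the gas phase. Going from electronic energy to free energy (harmonic, 1 M) at B3LYP-D3(BJ)/def2-SVP in the gas phase raises the barrier, counted from the separated molecules, by 13.5 kcal/mol. With the low modes treated as before, the figure is a barrier that comes to 18.6 kcal/mol in free energy (low modes after Grimme, 1 M) above the separated molecules at ωB97M-V/def2-TZVP//B3LYP-D3(BJ)/def2-SVP in the gas phase.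

Where does the step lead? The path has a -115.6 kcal/mol reaction energy in electronic energy between the minima at the two ends of the path at ωB97M-V/def2-TZVP//B3LYP-D3(BJ)/def2-SVP in the gas phase. It also has a -112.8 kcal/mol reaction energy in electronic energy between the minima at the two ends of the path at B3LYP-D3(BJ)/def2-SVP in the gas phase. The step has a -120.1 kcal/mol reaction energy in electronic energy between the separate, relaxed molecules of the two sides at ωB97M-V/def2-TZVP//B3LYP-D3(BJ)/def2-SVP in the gas phase. The blind forecast of -76.0 kcal/mol for the reaction energy in electronic energy between the separate, relaxed molecules of the two sides at ωB97M-V/def2-TZVP//B3LYP-D3(BJ)/def2-SVP in the gas phase proved 44.1 kcal/mol too high.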